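`C[C:1]1=[C:5](F)[CH2:7][S:9](=O)(=O)[CH2:2]1>>C[C:1]([C:5](F)=[CH2:7])=[CH2:2].O=[S:9]=O`

`C[C:1]1=[C:5](c2ccc(Br)cc2)[CH2:7][S:9](=O)(=O)[CH2:2]1>>C[C:1]([C:5](c1ccc(Br)cc1)=[CH2:7])=[CH2:2].O=[S:9]=O`

Taken from left to right as drawn, the one reaction is a cheletropic loss of sulfur dioxide from a 3-sulfolene to a diene and so is the other.

Both reactions start from a five-membered ring with one sulfur atom, which carries two oxygen atoms, and both give sulfur dioxide as one of the two molecules on the right-hand side. In each left-hand molecule the ring runs C1, C5, C7, S9, C2 and back to C1. C1 bears a methyl group, C5-C1 is the ring double bond, and C7 and C2 are the methylene carbons bonded to S9. The other molecule on the right-hand side is an open-chain diene with C2 and C7 as its methylene ends. C7-S9 and C2-S9 break, the ring is gone, and S9 stands in sulfur dioxide, apart from the carbon chain. C5-C1 drops to a single bond, while C7-C5 and C1-C2 each rise to a double bond. The one group that is changed stands on C5: a fluorine atom in the fluoro member, and in the 4-bromophenyl member a benzene ring joined to C5 through one ring carbon. There the bromine atom stands further off, on the ring carbon opposite that one. On the left-hand side the group is on an atom whose bonds change, next to C7 and C1. On the right-hand side it is on the same atom, an inner carbon of the diene, between C1 and the methylene end C7.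

One definition serves both members: right-hand side less left-hand side, taken between the separate, relaxed molecules of the two sides; the four numbers rest on the structures optimised in the gas phase; reaction energies are ranked with their signs, the more negative being the lower, and not ranked at 1.0 kcal/mol or less apart; only the medium changes; the reaction energies stay electronic and at B3LYP-D3(BJ)/def2-SVP. Taken in the gas phase, the reaction energy is 5.1 kcal/mol in the fluoro member's case and 10.1 kcal/mol in the 4-bromophenyl member's; the two differ by 5.0 kcal/mol, with the fluoro member the lower. In a conductor-like polarizable continuum model of acetonitrile the reaction energy of the fluoro member is 8.2 kcal/mol and that of the 4-bromophenyl member 14.5 kcal/mol; the difference comes to 6.3 kcal/mol, and the lower value belongs to the fluoro member. The difference, the 4-bromophenyl member's reaction energy less the fluoro member's, is what a formal exchange would cost or give: the 4-bromophenyl member's reaction forwards together with the fluoro member's backwards. On going from the gas phase to the conductor-like model of acetonitrile the reaction energy of the fluoro member shifts by +3.1 kcal/mol, the one of the 4-bromophenyl member by +4.4 kcal/mol; the difference was +5.0 kcal/mol and becomes +6.3 kcal/mol: a change of 1.3 kcal/mol. Within the class (365 counted pairs from 285 reactions), by size, reaction energies shift by 3.2 kcal/mol in the median and differences change by 0.5 kcal/mol; eight in ten differences change by no more than 0.9 kcal/mol; 269 pairs can be ranked in the gas phase, and in the conductor-like model of acetonitrile the ranking is unchanged in 258, reversed in none and lost, as too close, in 11; that count includes this pair. On a further pair from this class, carry the difference in the gas phase over unchanged; eight times out of ten the difference in the conductor-like model of acetonitrile lies within 0.9 kcal/mol of that; in 258 of the 269 ranked pairs the lower member stays the same; single reaction energies are shifted at least twice as much, 3.2 kcal/mol against 0.5 kcal/mol in the median; the 0.9 kcal/mol reflects how the differences scatter, not how accurate the continuum model is. In this pair the difference changes by 1.3 kcal/mol, outside the rule's 0.9 kcal/mol; in the gas phase as in the conductor-like model of acetonitrile, the lower reaction energy belongs to the fluoro member.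

How often such an estimate holds was counted on some computed cases of the class; for further cases it may hold less often.

With the geometries unchanged, a better level, ωB97M-V/def2-TZVP, gives gas-phase reaction energies of +15.1 kcal/mol for the fluoro member and +19.1 kcal/mol for the 4-bromophenyl member.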